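`CC(C)/[CH:8]=[S+:1]/[O-:7].Brc1ccc([C:6]#[CH:4])cc1>>CC(C)[C@@H:8]1[S:1][O:7][CH:4]=[C:6]1c1ccc(Br)cc1`

`CC(C)/[CH:8]=[S+:1]/[O-:7].CC(C)(C)[C:6]#[CH:4]>>CC(C)[C@H:8]1[S:1][O:7][CH:4]=[C:6]1C(C)(C)C`

The two reactions drawn here belong to one class: read from left to right, each is a 1,3-dipolar cycloaddition of a sulfine (a thiocarbonyl oxide) to an alkyne.

The single change between the two drawings is the group on C6 of the alkyne. The 4-bromophenyl member carries a benzene ring there, with bromine at the position opposite C6, and the tert-butyl member carries a carbon bearing three methyl groups. The sulfine is drawn alike in both reactions. It is a chain of three atoms: C8 holds one hydrogen and an isopropyl group and is double-bonded to S1, which has the formal plus charge, and S1 is bonded to O7, which has the formal minus charge. The alkyne is terminal: C4 holds one hydrogen and is joined to C6 by the triple bond.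

For a synthetic chemist the bookkeeping is short, and it is identical for both reactions. Two bonds form, C8-C6 and O7-C4, and the drawing shows no bond breaking outright. C8-S1 drops to a single bond, and C6-C4 drops to a double bond. The changed group therefore sits directly on a reacting atom, one that gains a bond to C8.

Each product is a neutral five-membered ring, running C8, S1, O7, C4, C6 and back to C8. In that ring C6 and C8 are neighbours, so the changed group and the isopropyl group stand on adjacent carbons.

All barriers here come from one level, B3LYP-D3(BJ)/def2-SVP, in the gas phase; either member's barrier starts from the separated molecules; at 1.0 kcal/mol or less a gap counts as too close to call; both kinds of energy are asked on one set of geometries, optimised at B3LYP-D3(BJ)/def2-SVP, with the harmonic frequencies from there; for the free energies every molecule counts as an ideal gas at 1 atm and 298.15 K; at the saddle point the two molecules move as one: of two molecules' translation and rotation only one molecule's is left, and the free energy counts that loss where the electronic energy does not.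

The barriers in electronic energy are 9.6 kcal/mol for the 4-bromophenyl member and 14.9 kcal/mol for the tert-butyl member; the gap is 5.3 kcal/mol, and the lower barrier is the 4-bromophenyl member's.

The 4-bromophenyl member comes to a barrier of 22.9 kcal/mol in free energy, the tert-butyl member to one of 28.8 kcal/mol; between the two lies a gap of 5.9 kcal/mol, the 4-bromophenyl member being the lower.

From electronic energy to free energy the 4-bromophenyl member's barrier moves by +13.3 kcal/mol and the tert-butyl member's by +13.9 kcal/mol; the tert-butyl member's barrier less the 4-bromophenyl member's makes a gap of +5.3 kcal/mol before the change and of +5.9 kcal/mol after, a move of 0.6 kcal/mol.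

Taking the counted pairs of the class together, 562 pairs of 457 reactions, the median size of a barrier's move is 13.5 kcal/mol, that of a gap's move 0.4 kcal/mol; 0.7 kcal/mol or less holds for eight of ten gaps; of the 276 pairs whose gap is called in electronic energy, the order is kept in free energy by 221, turned round by none and too close to call for 55; this pair is among those counted.

Should a further pair of this class come up, take the gap in electronic energy as the estimate of the gap in free energy, usually to within 0.7 kcal/mol; a barrier by itself moves by 13.5 kcal/mol in the median, at least twice as far as a gap (0.4 kcal/mol); how true the harmonic treatment is lies outside these numbers.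

With 0.6 kcal/mol, the move of this pair's gap lies within the 0.7 kcal/mol that eight of ten keep; and the order stands: the lower barrier is the 4-bromophenyl member's in electronic energy and in free energy.

How often such an estimate holds was counted on some computed cases of the class; for further cases it may hold less often.

A basis as small as def2-SVP describes oxidised sulfur poorly. Outside that comparison, on the same geometries, the more reliable ωB97M-V/def2-TZVP gives electronic barriers of 21.1 kcal/mol for the 4-bromophenyl member and 25.9 kcal/mol for the tert-butyl member.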